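What does a single group on a furan, ethyl or bromo, do to the barrier of its addition to an aldehyde? A sceptic wants the drawing before any number. The ethyl member reads `CC[c:5]1o[cH:8][cH:3][cH:4]1.FC(F)[CH:1]=[O:9]>>CC[C@:5]12O[C@H:8]([CH:3]=[CH:4]1)[O:9][C@@H:1]2C(F)F`. The bromo member starts from `Brc1ccco1` in place of `CCc1ccco1`, with the same aldehyde `O=CC(F)F`, and reads `Br[c:5]1o[cH:8][cH:3][cH:4]1.FC(F)[CH:1]=[O:9]>>FC(F)[C@H:1]1[C@:5]2(Br)O[C@@H:8]([CH:3]=[CH:4]2)[O:9]1`.

Two bonds form, C5-C1 and C8-O9. C1 is the aldehyde carbon and O9 its oxygen, and C1-O9 drops to a single bond. In the furan ring, C5-C4 and C3-C8 drop to single bonds, and C4-C3 rises to a double bond. The varied group stands on C5, directly on an atom that gains a bond. C8, the other furan carbon next to the ring oxygen, carries a hydrogen in both members.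

What has to be known? How high is the barrier in each member? How far has each new bond come at the transition state? What charge sits on C5 there? The drawing answers none of these, and the energies have to come from the calculation. The level is ωB97M-V/def2-TZVP//B3LYP-D3(BJ)/def2-SVP in the gas phase, the energies are given in electronic energy and a barrier is counted from the separated molecules, unless something else is named.

In the calculation, from the ethyl member to the bromo member the barrier in electronic energy above the separated molecules at ωB97M-V/def2-TZVP//B3LYP-D3(BJ)/def2-SVP in the gas phase goes up by 2.0 kcal/mol, from 16.4 kcal/mol to 18.4 kcal/mol.

A barrier alone leaves the inside of the saddle point unseen, and the bonds there have to be looked at next. Charges are IAO charges and bond orders are Wiberg bond orders in the IAO basis, at B3LYP-D3(BJ)/def2-SVP. In each member the reacting atoms form a ring of six atoms, and the arrangement is endo. Where on the path does each transition state stand? The transition state is central in both members.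

The varied group stands on C5. The bond to ask about is therefore C5-C1, with C8-O9 beside it. In the ethyl member, which of the two has come further? The optimised structure settles that: at the transition state of the ethyl member, C8-O9 is less advanced than C5-C1. Does the bromo member differ in these bonds, or at the atoms of the aldehyde and at C8? Placed next to each other, the two members are about the same in the share of its change in bond order that C5-C1 has made, the share of its change in bond order that C8-O9 has made, the charge on C8, the charge on C1 and the charge on O9, all at the transition state.

That leaves the atom carrying the change. What charge does C5 hold in each member? Computed at the saddle point, the charge on C5 at the transition state of the ethyl member, 0.19 e, is more positive than that at the transition state of the bromo member, 0.09 e.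

A sceptic also asks where the step ends, once both new bonds stand. For the two products, the reaction energy in electronic energy between the separate, relaxed molecules of the two sides at ωB97M-V/def2-TZVP//B3LYP-D3(BJ)/def2-SVP in the gas phase for the ethyl member, -5.6 kcal/mol, and that for the bromo member, -5.0 kcal/mol, are about the same.

One check remains: what do the two barriers look like at the level used for the geometries? The barrier in electronic energy above the separated molecules at B3LYP-D3(BJ)/def2-SVP in the gas phase for the ethyl member, 14.0 kcal/mol, is lower than that for the bromo member, 16.4 kcal/mol.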